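`CC(C)O[CH2:1][CH2:5][Se@:7](C)=[O:3]`

The bonds to be made and broken, H1-O3, H1-C1 and C5-Se7, stand in the labelled reaction `CC(C)O[CH2:1][CH2:5][Se@:7](C)=[O:3]>>CC(C)O[CH:1]=[CH2:5].C[Se:7][OH:3]`. The step drawn here, read from left to right, is a selenoxide syn elimination. The reactant `CC(C)O[CH2:1][CH2:5][Se@:7](C)=[O:3]` is an ether with an isopropoxy group on C1. C1 is joined to C5, a methylene carbon bonded to Se7. Se7 bears a methyl group and the oxygen O3, which is drawn with a double bond, and its configuration is specified in the drawing. The product side holds two molecules. One is the isopropyl vinyl ether `[CH2:5]=[CH:1]OC(C)C`, in which C1-C5 rises to a double bond; C1 bears the ether oxygen and one hydrogen, and C5 is a methylene end. The other is the selenenic acid `C[Se:7][OH:3]`, in which Se7 bears a methyl group and is singly bonded to O3. H1 passes from C1 to O3, and this new H1-O3 bond completes a hydroxyl group on selenium. With C5-Se7 broken, the selenium fragment stands apart from the vinyl ether. Reaction energies are differences between the separate, relaxed molecules of the two sides; all energies are electronic energies in the gas phase; the geometries come from B3LYP-D3(BJ)/def2-SVP and stay the same at both levels. From M06-2X/def2-TZVP to ωB97M-V/def2-TZVP this step's reaction energy goes from -1.6 kcal/mol to -0.6 kcal/mol: the reaction energy shifts by +1.0 kcal/mol. For this class (99 counted steps), the shift has its median at +1.0 kcal/mol; +0.6 kcal/mol to +1.4 kcal/mol holds eight of ten; among those counted, this step lies inside that span. As to a further step of the class, the estimate of the reaction energy at ωB97M-V/def2-TZVP is the value at M06-2X/def2-TZVP plus 1.0 kcal/mol, allowing 0.4 kcal/mol, as far as that span reaches from the median; what the margin covers is the shift's spread among the counted steps, not the error of either level. Worked on this step, -1.6 kcal/mol plus 1.0 kcal/mol makes -0.6 kcal/mol: the value at ωB97M-V/def2-TZVP, to the tenth.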